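`C=[C:9](N)[CH2:7][CH:1](N)[CH:3](C)[OH:5]`

The bonds change in a ring of six atoms at the saddle point: H5, O5, C3, C1, C7 and C9. The starting molecule is `C=[C:9](N)[CH2:7][CH:1](N)[CH:3](C)[OH:5]`. O5 carries H5 and sits on C3; C3 is joined to C1, C1 to C7, and C7 to C9, the carbon that bears an amino group and a terminal methylene end.

What must happen for the chain to come apart into three molecules? H5 leaves the oxygen, so O5-H5 breaks, and C9-H5 forms. Along the carbon chain C3-C1 breaks and C7-C9 breaks. Between the cuts, C3-O5 rises to a double bond and C1-C7 rises to a double bond.

Which fragments does that leave? C3 and O5 go into `C[CH:3]=[O:5]`. C1 and C7 go into `N[CH:1]=[CH2:7]`. C9, now holding the former H5, goes into `C=[CH:9]N`. The whole step is `C=[C:9](N)[CH2:7][CH:1](N)[CH:3](C)[OH:5]>>C[CH:3]=[O:5].N[CH:1]=[CH2:7].C=[CH:9]N`.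

Where do the structures come from, and how are the energies counted? For everything below, the level is B3LYP-D3(BJ)/def2-SVP in the gas phase and the energies are given in electronic energy, unless something else is named; a barrier is counted from the minimum at the reactant end of the path. The saddle point and the minima on both sides were optimised there, and each of the other levels is a single point on those structures.

How high is the barrier, and how does the number depend on the level named with it? The shifts come before the barriers.

What does leaving out the dispersion term do, with the basis set kept? In electronic energy in the gas phase, the change from B3LYP-D3(BJ)/def2-SVP to B3LYP/def2-SVP//B3LYP-D3(BJ)/def2-SVP moves the barrier, counted from the minimum at the reactant end of the path, by 0.1 kcal/mol, which counts as about the same.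

What does the next level do to the same quantity? In electronic energy in the gas phase, the change from B3LYP-D3(BJ)/def2-SVP to M06-2X/def2-TZVP//B3LYP-D3(BJ)/def2-SVP raises the barrier, counted from the minimum at the reactant end of the path, by 9.3 kcal/mol.

And the remaining one? In electronic energy in the gas phase, the change from B3LYP-D3(BJ)/def2-SVP to ωB97M-V/def2-TZVP//B3LYP-D3(BJ)/def2-SVP raises the barrier, counted from the minimum at the reactant end of the path, by 9.8 kcal/mol.

What are the barriers themselves, level by level? With the saddle point and the minima on both sides kept as optimised at B3LYP-D3(BJ)/def2-SVP, the barrier in electronic energy above the minimum at the reactant end of the path in the gas phase comes to 86.3 kcal/mol at B3LYP-D3(BJ)/def2-SVP, 86.2 kcal/mol at B3LYP/def2-SVP, 95.5 kcal/mol at M06-2X/def2-TZVP and 96.1 kcal/mol at ωB97M-V/def2-TZVP.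

What does the fragmentation cost between its two ends? At the geometry's own level the calculation finds a reaction energy of 22.6 kcal/mol in electronic energy between the minima at the two ends of the path at B3LYP-D3(BJ)/def2-SVP in the gas phase. The second level has a reaction energy of 19.2 kcal/mol in electronic energy between the minima at the two ends of the path at B3LYP/def2-SVP//B3LYP-D3(BJ)/def2-SVP in the gas phase. The single points at the third yield a reaction energy of 27.1 kcal/mol in electronic energy between the minima at the two ends of the path at M06-2X/def2-TZVP//B3LYP-D3(BJ)/def2-SVP in the gas phase. The fourth comes to a reaction energy of 26.4 kcal/mol in electronic energy between the minima at the two ends of the path at ωB97M-V/def2-TZVP//B3LYP-D3(BJ)/def2-SVP in the gas phase.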